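Let us start with the frontier orbitals of the two molecules in this reaction: `c1ccc([C:5]#[N+:1][CH2-:7])cc1.c1coc([C:6]#[N:3])n1>>c1ccc([C:5]2=[N:1][CH2:7][N:3]=[C:6]2c2ncco2)cc1`. Partner A is `[CH2-:7][N+:1]#[C:5]c1ccccc1`, which bears N1, C5 and C7, and partner B is `[N:3]#[C:6]c1ncco1`, which bears N3 and C6. Look at partner A, with the HOMO of partner A at -5.4 eV at B3LYP-D3(BJ)/def2-SVP and the LUMO of partner A at -1.6 eV at B3LYP-D3(BJ)/def2-SVP. Now partner B, with the HOMO of partner B at -7.7 eV at B3LYP-D3(BJ)/def2-SVP and the LUMO of partner B at -2.0 eV at B3LYP-D3(BJ)/def2-SVP. You pair each occupied orbital with the empty orbital of the other molecule, and the gap from the HOMO of partner B to the LUMO of partner A at B3LYP-D3(BJ)/def2-SVP, 6.2 eV, is larger than the gap from the HOMO of partner A to the LUMO of partner B at B3LYP-D3(BJ)/def2-SVP, 3.4 eV. Which way do electrons go once the partners meet? Keep that question open until we reach the saddle point.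

As drawn, from left to right, this step is a 1,3-dipolar cycloaddition of a nitrile ylide to a nitrile.

Now read the drawing with me. In partner A, the phenyl ring stands on C5, C5 is triply bonded to N1, and N1 carries the methylene end C7. You can see a formal plus on N1 and a formal minus on C7. Partner B carries a five-membered ring with one oxygen and one nitrogen. That ring stands on C6, and C6 is triply bonded to N3. Which bonds have to form? Two: C5-C6 and C7-N3. The product holds a new five-membered ring. C6-N3 and C5-N1, drawn triple on the left, are drawn double on the right. C7-N1 is drawn single on both sides, and the formal charges are gone in the product.

How far has all this come at the saddle point? The optimised structure has a single imaginary frequency of 289i cm-1, with C5-C6 at 2.23 Å and C7-N3 at 2.41 Å at the transition state. For scale, the calculation has C5-C6 measuring 1.50 Å at the product end of the path and C7-N3 measuring 1.45 Å. What about the bond orders? Here charges are IAO charges and bond orders are Wiberg bond orders in the IAO basis, at B3LYP-D3(BJ)/def2-SVP. C5-C6 has covered 26% of the way to its product bond order at the transition state, and C7-N3 has covered 21% of the way to its product bond order. The two forming bonds have made 23% of their change in bond order on average, and the transition state is early. And the two bonds between the reacting atoms of each partner? You find a C6-N3 bond order of 2.57 at the transition state and a C7-N1 bond order of 1.54. What is the shape of the path? The path runs in one stage, with a synchronicity of 0.88 at the transition state.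

Back to our open question: which partner gives electrons? Partner A has given up 0.23 e of charge at the transition state, and partner B has taken up 0.23 e of charge at the transition state.

What does it cost to bend each partner into shape? Before any energy, note that barriers are counted from the separated molecules; unless something else is named they are given in electronic energy, in the gas phase, at B3LYP-D3(BJ)/def2-TZVP//B3LYP-D3(BJ)/def2-SVP. The electronic distortion energy of partner A at B3LYP-D3(BJ)/def2-SVP in the gas phase, 11.7 kcal/mol, is larger than that of partner B, 8.0 kcal/mol. Against that cost stands an electronic interaction energy of -18.7 kcal/mol between the two distorted partners at the transition state at B3LYP-D3(BJ)/def2-SVP in the gas phase.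

So how high is the climb? The calculation gives a 2.6 kcal/mol barrier in electronic energy above the separated molecules at B3LYP-D3(BJ)/def2-TZVP//B3LYP-D3(BJ)/def2-SVP in the gas phase. And where does the step end? The ring closes with a reaction energy of -58.8 kcal/mol in electronic energy between the separate, relaxed molecules of the two sides at B3LYP-D3(BJ)/def2-TZVP//B3LYP-D3(BJ)/def2-SVP in the gas phase. This step's reaction energy is better taken from ωB97M-V/def2-TZVP, which on the same geometries gives -67.6 kcal/mol.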